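Bonds to make and break, read off `CC[C:9](/[CH:6]=[C:4](/C)[O:3][C:2](C)=O)=[N:7]\C>>CC/[C:9](=[CH:6]/[C:4](C)=[O:3])[N:7](C)[C:2](C)=O`: N7-C2 forms, O3-C2 breaks. As drawn, from left to right, this step is a 1,5-shift of an acyl group from oxygen to nitrogen. The reactant is an imine and an enol ester in one open chain. N7 carries a methyl group and a double bond to C9. C9 bears an ethyl group and is tied to C6, which holds one hydrogen and a double bond to C4. C4 bears a methyl group and O3, the ester oxygen, which has a single bond to C2. C2 is the acetyl carbon, with its own methyl group and a carbonyl oxygen. The atoms that carry the change are N7, C9, C6, C4 and O3, with double and single bonds alternating up to O3. In the product C2 is bonded to N7 in place of O3, and N7 is an amide nitrogen bearing the acetyl group, its methyl group and C9. C9-C6 rises to a double bond and C4-O3 rises to a double bond, while N7-C9 and C6-C4 each drop to a single bond. O3 is now a ketone oxygen on C4. Both barriers are electronic energies in the gas phase, counted from the reactant at its lowest located minimum, on geometries from B3LYP-D3(BJ)/def2-SVP. The barrier of this step: 6.4 kcal/mol at B3LYP/def2-SVP; 5.8 kcal/mol at B3LYP-D3(BJ)/def2-SVP; the move, -0.6 kcal/mol. The 146 steps of its class computed alike show -3.3 kcal/mol in the median for that change, eight of ten between -4.8 kcal/mol and -0.8 kcal/mol: this step lies over the upper end of that span. The barrier at B3LYP-D3(BJ)/def2-SVP of a next step computed alike is estimated by its barrier at B3LYP/def2-SVP with the class's median added, give or take 2.5 kcal/mol: eight of ten or more of the counted steps lay inside. This step's own two misses: 0.6 kcal/mol with nothing added, 2.7 kcal/mol with the median added (3.1 kcal/mol against 5.8 kcal/mol); the second is outside the allowance; on this step the median added makes the miss larger, not smaller. This step is itself among the 146 steps counted.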